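Which bonds change in `CC[C@@]1(C)C[C@:7]2(C)[N:2]=[CH:4][C@H:9]1[N:3]=[N:8]2>>CC[C@@]1(C)C[C:7](C)=[N:2][CH:4]=[CH:9]1.[N:3]#[N:8]`, and what are the molecules on its two sides?

Two bonds have to break, C7-N8 and N3-C9, and the new bonding lies between atoms already joined. As drawn, from left to right, this step is a retro-Diels-Alder loss of dinitrogen from the bicyclic adduct of an azine and an alkene.

The reactant is a bicycle whose two bridgehead carbons are linked by three bridges of two atoms each. The bridgeheads are C7 and C9. C7 carries a methyl group, and C9 carries one hydrogen. One bridge is the nitrogen pair N3 and N8, joined by a double bond, with N8 on C7 and N3 on C9. A second bridge is N2 and C4, also joined by a double bond, with N2 on C7 and C4 on C9; C4 carries one hydrogen. The third bridge runs from a methylene group on C7 to a carbon on C9 that bears a methyl and an ethyl group.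

On the product side stand two molecules: a six-membered ring holding one nitrogen atom, and dinitrogen. N8-N3 rises to a triple bond. C7-N2 rises to a double bond, C4-N2 drops to a single bond, and C9-C4 rises to a double bond. C7 and C9 are stereocentres as drawn in the reactant and doubly bonded ring carbons in the product.

The geometries come from B3LYP-D3(BJ)/def2-SVP and stay the same at both levels; a reaction energy is the difference between the separate, relaxed molecules of the two sides; the energies are electronic, in the gas phase. At B3LYP-D3(BJ)/def2-SVP this step's reaction energy is -32.5 kcal/mol; at B3LYP-D3(BJ)/def2-TZVP it is -38.5 kcal/mol: a shift of -6.0 kcal/mol. Over 538 counted steps of this class, shifts run from -6.4 kcal/mol to -5.3 kcal/mol in eight cases of ten, with a median of -5.9 kcal/mol; this step is among those counted and lies inside that span. With a further step of this class in hand, take 5.9 kcal/mol off its reaction energy at B3LYP-D3(BJ)/def2-SVP to estimate the one at B3LYP-D3(BJ)/def2-TZVP, allowing 0.6 kcal/mol (how far that span reaches from its median); that margin is on the change of level alone. On this step: -32.5 kcal/mol less 5.9 kcal/mol gives -38.4 kcal/mol, against -38.5 kcal/mol at B3LYP-D3(BJ)/def2-TZVP; the difference, 0.1 kcal/mol, is inside the margin.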